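I start with what is drawn. One reactant is `Fc1ccccc1[C:4]#[N+:2][O-:1]`. C4 carries a fluorophenyl ring, with the fluorine on the ring carbon next to the point of attachment. C4 is triply bonded to N2, N2 bears a formal plus, O1 a formal minus. The other reactant is `CS[CH:6]=[CH2:3]`. C6 carries the methylthio group. C3 is a plain methylene end.

Now the product, `CS[C@H:6]1[O:1][N:2]=[C:4](c2ccccc2F)[CH2:3]1`. I read off the changes. C4-C3 forms. O1-C6 forms. So the sulfur-bearing carbon ends up next to the ring oxygen, and the methylene end sits beside the aryl-bearing carbon. C4-N2 drops to a double bond. C3-C6 drops to a single bond. At the saddle point the reacting atoms form a ring of five atoms: O1, N2, C4, C3, C6. Done with the drawing.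

Next, energies. I fix the convention: unless something else is named, an energy here is an electronic energy at B3LYP-D3(BJ)/def2-SVP in the gas phase, and a barrier is counted from the separated molecules. The saddle point and the minima on both sides were optimised at this level, and every other level is a single point on those geometries.

What is open? How high is the barrier at the geometry's own level? What does each of the other four levels do to that number, and by how much?

I take the shifts, one level after another. Set against B3LYP-D3(BJ)/def2-SVP, M06-2X/6-311+G(d,p)//B3LYP-D3(BJ)/def2-SVP raises the barrier, counted from the separated molecules, by 5.4 kcal/mol, both in electronic energy in the gas phase. Same name of functional, next basis set: set against B3LYP-D3(BJ)/def2-SVP, M06-2X/def2-TZVP//B3LYP-D3(BJ)/def2-SVP raises the barrier, counted from the separated molecules, by 7.6 kcal/mol, both in electronic energy in the gas phase. On to the third: set against B3LYP-D3(BJ)/def2-SVP, ωB97M-V/def2-TZVP//B3LYP-D3(BJ)/def2-SVP raises the barrier, counted from the separated molecules, by 5.4 kcal/mol, both in electronic energy in the gas phase. And the fourth: set against B3LYP-D3(BJ)/def2-SVP, ωB97X-D/6-311+G(d,p)//B3LYP-D3(BJ)/def2-SVP raises the barrier, counted from the separated molecules, by 5.5 kcal/mol, both in electronic energy in the gas phase.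

Now the barriers themselves, in the same order. In the calculation, the barrier in electronic energy above the separated molecules in the gas phase, always with the saddle point and the minima on both sides as optimised at B3LYP-D3(BJ)/def2-SVP, comes to 6.1 kcal/mol at B3LYP-D3(BJ)/def2-SVP, 11.5 kcal/mol at M06-2X/6-311+G(d,p), 13.7 kcal/mol at M06-2X/def2-TZVP, 11.4 kcal/mol at ωB97M-V/def2-TZVP and 11.5 kcal/mol at ωB97X-D/6-311+G(d,p).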